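`c1coc(-c2cc[c:6]([N+:2]#[C-:7])cc2)c1`

Start with the drawing. A six-membered benzene ring carries two groups on opposite corners. One is a five-membered furan ring, joined through the carbon next to its oxygen. The other is the reacting unit: ring carbon C6 holds N2, and N2 carries a triple bond to the end carbon C7, with a formal plus on N2 and a formal minus on C7. The furan ring carries no labelled atom.

The whole change reads `c1coc(-c2cc[c:6]([N+:2]#[C-:7])cc2)c1>>c1coc(-c2cc[c:6]([C:7]#[N:2])cc2)c1`.

As drawn, from left to right, this step is a rearrangement of an isocyanide to a nitrile.

Two bonds change at the ring: C6-C7 forms and C6-N2 breaks. N2 and C7 stay joined on both sides of the arrow, but the ring now holds the other end of the unit.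

When I plan a reaction, I want one number for the climb, but a colleague who says "the barrier" may mean any of several. How high is the saddle point on the bare electronic surface? Where does it stand once vibrations enter? Which way does each further correction go, and by how much?

What follows is electronic energy at ωB97M-V/def2-TZVP on geometries from B3LYP-D3(BJ)/def2-SVP in the gas phase wherever nothing else is named, with each barrier counted from the reactant at its lowest located minimum.

The climb from the isocyanide to the saddle point comes out as a barrier of 37.1 kcal/mol in electronic energy above the reactant at its lowest located minimum at ωB97M-V/def2-TZVP//B3LYP-D3(BJ)/def2-SVP in the gas phase.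

Zero-point energy is the next kind to bring in, and with it the calculation places the same saddle point at a barrier of 35.5 kcal/mol in electronic energy with zero-point energy above the reactant at its lowest located minimum at ωB97M-V/def2-TZVP//B3LYP-D3(BJ)/def2-SVP in the gas phase.

Going from electronic energy to electronic energy with zero-point energy at B3LYP-D3(BJ)/def2-SVP in the gas phase lowers the barrier, counted from the reactant at its lowest located minimum, by 1.6 kcal/mol.

Enthalpy comes next, and here the step shows a barrier of 35.4 kcal/mol in enthalpy above the reactant at its lowest located minimum at ωB97M-V/def2-TZVP//B3LYP-D3(BJ)/def2-SVP in the gas phase.

Going from electronic energy to enthalpy at B3LYP-D3(BJ)/def2-SVP in the gas phase lowers the barrier, counted from the reactant at its lowest located minimum, by 1.8 kcal/mol.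

For this step the free-energy figure stands at a barrier of 35.7 kcal/mol in free energy (harmonic, 1 atm) above the reactant at its lowest located minimum at ωB97M-V/def2-TZVP//B3LYP-D3(BJ)/def2-SVP in the gas phase.

Going from electronic energy to free energy (harmonic, 1 atm) at B3LYP-D3(BJ)/def2-SVP in the gas phase lowers the barrier, counted from the reactant at its lowest located minimum, by 1.4 kcal/mol.

The free energy of activation is the free-energy gap between the reactant and the transition state, and it is the quantity that enters a rate.

Now change the treatment of the low modes, and the step has a barrier of 35.6 kcal/mol in free energy (low modes after Grimme, 1 atm) above the reactant at its lowest located minimum at ωB97M-V/def2-TZVP//B3LYP-D3(BJ)/def2-SVP in the gas phase.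

The standard state is the remaining choice. With harmonic modes, the other standard state gives a barrier of 35.7 kcal/mol in free energy (harmonic, 1 M) above the reactant at its lowest located minimum at ωB97M-V/def2-TZVP//B3LYP-D3(BJ)/def2-SVP in the gas phase.

Keeping that standard state and treating the low modes the other way, the step has a barrier of 35.6 kcal/mol in free energy (low modes after Grimme, 1 M) above the reactant at its lowest located minimum at ωB97M-V/def2-TZVP//B3LYP-D3(BJ)/def2-SVP in the gas phase.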